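Start at the reactant end of the path, before any bond has started to change, with a single molecule on the page. The reaction as drawn is `COC(=O)c1ccc([C@:1]2(C)[CH2:4][C:8](=O)[O:5]2)cc1>>COC(=O)c1ccc([C:1](C)=[CH2:4])cc1.O=[C:8]=[O:5]`. The step drawn here, read from left to right, is a loss of carbon dioxide from a beta-lactone ([2+2] cycloreversion to an alkene).

The reactant `COC(=O)c1ccc([C@:1]2(C)[CH2:4][C:8](=O)[O:5]2)cc1` holds a four-membered ring made of C1, C4, C8 and O5. Going round that ring, C1 is bonded to C4, C4 to C8, C8 to O5, and O5 back to C1. C1 carries no hydrogen. Its four partners are O5, C4, a methyl group and a benzene ring, and the drawing gives it a defined configuration. C4 is a methylene group standing between C1 and C8. C8 is a carbonyl carbon: besides C4 and O5 it holds a double-bonded oxygen outside the ring, an atom that carries no label. O5 is the ring oxygen, with C8 on one side and C1 on the other. The benzene ring on C1 bears a methyl ester group at the position para to C1, and that ester stands unchanged on both sides of the arrow.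

Now the bonds. Two bonds break: C4-C8 and C1-O5. These two share no atom, so the ring comes apart into two pairs of atoms, C1 with C4 and C8 with O5. Nothing joins two atoms that were unbonded in the reactant. The change in the remaining ring bonds is one of order: C4-C1 rises to a double bond, and O5-C8 rises to a double bond.

The products can be read off from there. C8 departs with O5 and its carbonyl oxygen as carbon dioxide, `O=[C:8]=[O:5]`. C1 and C4 stay behind in the alkene `[CH2:4]=[C:1](C)c1ccc(C(=O)OC)cc1`, where C4 is a methylene end and C1 still holds its methyl group and its benzene ring with the ester. The stereocentre at C1 is gone in that product. At the reacting atoms, then, the substituents all sit on two of them: the methyl group and the aryl ring on C1, the carbonyl oxygen on C8. C4 has only its two hydrogens beyond its ring bonds, and O5 has nothing beyond its ring bonds.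

At B3LYP-D3(BJ)/def2-SVP in the gas phase: electronic energies, counted from the minimum at the reactant end of the path; a bond's progress is the share made of its change in Wiberg bond order between the path's two ends. The step has a barrier of 32.5 kcal/mol and a reaction energy of -14.2 kcal/mol. The saddle point in numbers: C4-C8 1.73 Å (bond order 0.63) and C1-O5 2.23 Å (bond order 0.15). At the saddle point the two breaking bonds have come 58% of their way on the mean; its class, 142 steps computed alike, has a median of 59%, with eight of ten from 57% to 60%: this step lies at the lower edge of that span. These steps split at their median reaction energy, -14.7 kcal/mol: the more downhill half has its saddle points at a median of 59%, the other half at 59%: in this class the two halves do not part clearly; this step is of the less downhill half. Over 87 classes computed alike the classes' saddle points lie at a median of 27% in the most downhill third of the classes, by their median reaction energies (-107.9 kcal/mol to -31.5 kcal/mol), of 39% in the middle third and of 51% in the third at the uphill end (-9.5 kcal/mol to +39.7 kcal/mol); this step's class, at -14.7 kcal/mol, stands in the middle third; for related steps textbooks know this direction, the more downhill the earlier the saddle point, as the Hammond postulate. In 0 of every 100 steps of this step's class the bond that stands in C4-C8's place is further along at the saddle point than the one in C1-O5's, in 98 the other way round; in 2 the two are level or no call can be made; in this step C1-O5 is the further along.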